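The forecaster's first thought on seeing `C[CH2:9][CH2:2][C:4](O)(O)[N:5]=O` would be this: a nitroso group should be handed from one carbon to another. Let us put the atoms on the board. N5 carries the oxygen of the nitroso group and is bonded to C4. C4 also carries two hydroxyl groups and is bonded to C2. C2 is a methylene bonded to C9, and C9 is a methylene that bears the terminal methyl group. On the product side we draw `O[C:4](O)=[CH2:2]` and `C[CH2:9][N:5]=O`. Reading across the arrow, C9-N5 forms, C2-C9 breaks, C4-N5 breaks, and C4-C2 rises to a double bond. The four reacting atoms N5, C4, C2 and C9 close a ring of four at the saddle point.

Now the reasoning from the structures alone. The forecaster reasoned that a four-membered array with two bonds partly broken and one partly formed should be very costly. It reasoned that no lone-pair assisted cyclic array would be available to ease the climb. The forecaster thought the nitroso nitrogen a poor migrating group, and it thought the alkyl carbon a poor acceptor for it. The two hydroxyl groups were expected to help somewhat, since they should stabilize the developing double bond and the cation-like character of their carbon as the nitrogen departs. The ethyl fragment was expected to offer no such help. The forecaster judged the products not obviously much more stable than the reactant, so the transition state should lie near the middle of the path. For the partial bonds, the forecaster expected the breaking bond to nitrogen to be stretched well beyond its normal length. The forming bond to nitrogen should be slightly longer still, since the forecaster pictured the alkyl carbon as only starting to bind the nitrogen.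

We turn to the geometry that the calculation gives, one bond at a time. We start with the new bond, for which the calculation gives a C9-N5 distance of 1.99 Å at the transition state, on its way to a C9-N5 distance of 1.47 Å at the product end of the path. On this length: the blind forecast of 2.15 Å for C9-N5 at the transition state came out 0.16 Å too long. Next comes the bond that ties the nitrogen to the carbon with the two hydroxyl groups. For it the calculation gives a C4-N5 distance of 1.56 Å at the reactant end of the path and then a C4-N5 distance of 1.69 Å at the transition state. On this length: the forecast of 2.05 Å for C4-N5 came out 0.36 Å too long. The third bond of the ring is the carbon-carbon bond that has to go, and here the calculation gives a C2-C9 distance of 1.54 Å at the reactant end of the path and a C2-C9 distance of 2.30 Å at the transition state.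

How far has each bond come in terms of bond order? A word on the bookkeeping: the bond orders are of Wiberg's kind, in the IAO basis and the charges are IAO charges, at B3LYP-D3(BJ)/def2-SVP. By the calculation, C9-N5 has made 48% of its change in bond order at the transition state, and C2-C9 has made 65% of its change in bond order. For the nitrogen's old bond, C4-N5 has made 24% of its change in bond order. Between the two breaking bonds, the bond order of C2-C9 at the transition state, 0.35, is smaller than that of C4-N5, 0.64. For the carbon-carbon bond that stays, the calculation gives a bond order of 1.11 for C4-C2 at the transition state. Averaged over the ring, the three forming and breaking bonds have made 46% of their change in bond order on average. On where the saddle point sits: the blind forecast that the transition state would be central holds: this is a central transition state.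

What remains on the board is the height of the climb. Our convention for energies: barriers are counted from the minimum at the reactant end of the path; unless something else is named they are given in electronic energy, in the gas phase, at ωB97M-V/def2-TZVP//B3LYP-D3(BJ)/def2-SVP. Between the two ends, the calculation gives a reaction energy of 18.8 kcal/mol in electronic energy between the minima at the two ends of the path at ωB97M-V/def2-TZVP//B3LYP-D3(BJ)/def2-SVP in the gas phase. For the climb itself, the calculation gives a barrier of 72.8 kcal/mol in electronic energy above the minimum at the reactant end of the path at ωB97M-V/def2-TZVP//B3LYP-D3(BJ)/def2-SVP in the gas phase. On the barrier: the blind forecast of 68.0 kcal/mol for the barrier in electronic energy above the minimum at the reactant end of the path at ωB97M-V/def2-TZVP//B3LYP-D3(BJ)/def2-SVP in the gas phase came out 4.8 kcal/mol too low.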